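`Clc1ccc([CH:9]=[N+:1]=[N-:2])cc1.CS[CH:6]=[CH2:5]`

How do the atoms of this diazo compound and this alkene end up joined, and which bonds change along the way?

The ring in which the bonds change has five atoms: C9, N1, N2, C6 and C5. Drawn with those labels, the reaction is `Clc1ccc([CH:9]=[N+:1]=[N-:2])cc1.CS[CH:6]=[CH2:5]>>CS[C@H:6]1[N:2]=[N:1][C@H:9](c2ccc(Cl)cc2)[CH2:5]1`. The step drawn here, read from left to right, is a 1,3-dipolar cycloaddition of a diazo compound to an alkene.

Two molecules stand on the left. One is the diazo compound, with the chain C9, N1, N2, a positive formal charge on N1 and a negative formal charge on N2. A para-chlorophenyl group sits on C9. The other is methyl vinyl sulfide, whose alkene joins C5, a methylene end, to C6, the carbon that carries the methylthio group.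

One molecule stands on the right: a five-membered ring with a nitrogen-nitrogen double bond and no formal charges. Two bonds are new. C9-C5 forms between the carbon that carries the aryl group and the methylene end, and N2-C6 forms between the end nitrogen and the carbon that carries sulfur. No link between two atoms is lost outright. C9-N1 drops to a single bond, and C5-C6 drops to a single bond. C9 and C6 are stereocentres in the product, each drawn with one configuration.

For both reaction energies the reactant side's energy is taken off the product side's: a difference between the separate, relaxed molecules of the two sides; the geometries, the harmonic frequencies and the energies all come from one level, B3LYP-D3(BJ)/def2-SVP in the gas phase; throughout this class two molecules become one; each species counts as an ideal gas at 1 atm, 298.15 K. In electronic energy the reaction energy is -29.5 kcal/mol, in free energy -11.7 kcal/mol: this step's correction comes to +17.8 kcal/mol. By itself the entropy term is +14.3 kcal/mol: of two molecules' translation and rotation only one molecule's is left in the product; zero-point energy and thermal enthalpy make up the other +3.5 kcal/mol of the correction. Class aside, over 22,021 computed steps in which two molecules become one, none larger than 28 non-hydrogen atoms, the corrections centre on a median of +18.1 kcal/mol, with four in five between +16.1 kcal/mol and +19.7 kcal/mol; for a step whose class is not counted, that gives: electronic reaction energy plus 18.1 kcal/mol, margin 2.0 kcal/mol. That count is mostly of cycloadditions, though, and a whole class of any kind can lie outside its margin, often at about 15 kcal/mol. The 719 steps counted for this class have their median correction at +18.4 kcal/mol, and four in five of the corrections lie between +17.2 kcal/mol and +19.5 kcal/mol; the step told here stands inside that range. With the class known, add 18.4 kcal/mol to a further step's electronic reaction energy to get the one in free energy, with a margin of 1.2 kcal/mol, that range's farthest reach from its median; a margin here is on the correction alone, not on the reaction energy's own accuracy. Worked on this step, the rule by the count of molecules gives -11.4 kcal/mol; computed: -11.7 kcal/mol; 0.3 kcal/mol apart, inside the count's margin of 2.0 kcal/mol. With the class known, -29.5 kcal/mol plus 18.4 kcal/mol comes to -11.1 kcal/mol, which leaves 0.6 kcal/mol to the computed -11.7 kcal/mol, inside the class's margin of 1.2 kcal/mol; on this step the rule by the count of molecules is the closer of the two. B3LYP-D3(BJ)/def2-SVP puts this step's electronic reaction energy too high: on the same geometries ωB97M-V/def2-TZVP gives -36.7 kcal/mol.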